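The forecaster thought first of the ring that the reacting atoms might close.

The reaction as drawn is `C[CH:4]=[CH2:9].C[N:6]1C[CH:5]1[NH2:8]>>[H]/[N:8]=[CH:5]\C[N:6](C)[CH:4](C)[CH3:9]`. Partner A is `C[N:6]1C[CH:5]1[NH2:8]`, which bears C5, N6, H8 and N8, and partner B is `[CH2:9]=[CH:4]C`, which bears C4 and C9.

What do the drawings show? Partner A has a three-membered ring made of N6, C5 and one further carbon. A methyl group is bonded to N6, and the amino nitrogen N8 is bonded to C5. Partner B has a double bond between C4 and C9. C4 carries a methyl group, and C9 is the terminal carbon. Reading one side of the arrow against the other, two bonds form, C9-H8 and C4-N6, and two break, N8-H8 and N6-C5. C5-N8 rises to a double bond, and C4-C9 drops to a single bond. At the transition state the reacting atoms form a ring of six atoms.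

How costly should such a step be? The forecaster reasoned that an ene-type transfer to a plain, unactivated double bond should cost a great deal. It argued that a nitrogen-hydrogen bond and a carbon-carbon double bond would both have to give way in one cyclic transition state. The forecaster expected the opening of the three-membered ring to lower that cost considerably. It expected the new carbon-nitrogen double bond to help in the same way. The forecaster concluded that the barrier would stay short of prohibitive.

What should the transition state look like? The forecaster reasoned that the hydrogen transfer should be the most advanced component, with N8-H8 clearly stretched. It expected C4-N6 to be still long, because N6 would be attacking the more substituted carbon. The forecaster reasoned that a clearly exothermic step with partial progress in every bond should have a central transition state.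

Now the calculated structures, one bond at a time.

Where does N8-H8 stand? The calculation has N8-H8 at 1.02 Å at the reactant end of the path, then N8-H8 at 1.34 Å at the transition state. The forecast of 1.30 Å for N8-H8 is 0.04 Å shorter than the calculated value and counts as a hit.

Where does the hydrogen arrive? The optimised structures give C9-H8 at 1.38 Å, then C9-H8 at 1.10 Å at the product end of the path.

What of the ring bond? Optimisation gives N6-C5 at 1.48 Å at the reactant end of the path, then N6-C5 at 2.14 Å at the transition state.

And the new bond to the carbon of partner B? The computed path ends with C4-N6 at 1.47 Å at the product end of the path, and its saddle point has C4-N6 at 2.39 Å at the transition state. On this distance, the forecast of 2.05 Å for C4-N6 is 0.34 Å shorter than the calculated value.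

How far has each bond come? For that question, charges are IAO charges and bond orders are Wiberg bond orders in the IAO basis, at B3LYP-D3(BJ)/def2-SVP. Among the bonds that form, the bond order of C9-H8 at the transition state, 0.45, is larger than that of C4-N6, 0.33. Among the bonds that break, the bond order of N6-C5 at the transition state, 0.32, is smaller than that of N8-H8, 0.43. The other two bonds of the ring show C5-N8 with a bond order of 1.59 at the transition state and C4-C9 with a bond order of 1.41.

For the bonds that form, C9-H8 has covered 46% of the way to its product bond order, and C4-N6 has covered 34% of the way to its product bond order. For the bonds that break, N8-H8 has covered 53% of the way to its product bond order, and N6-C5 has covered 69% of the way to its product bond order. The forecast that the hydrogen transfer would be the most advanced component does not hold. N6-C5 is further along than N8-H8 at the transition state, and at the transition state, C4-N6 is less advanced than N6-C5. Along the path N8-H8 and C9-H8 change together.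

How many stages does the path have? The path has a single stage.

Where on that path does the saddle point lie? The four forming and breaking bonds have made 50% of their change in bond order on average at the transition state, and the structure has a synchronicity of 0.86 at the transition state. The blind forecast that the transition state would be central holds: the transition state is central.

How much charge crosses between the partners? Partner A has taken up 0.03 e of charge at the transition state, and partner B has given up 0.03 e of charge at the transition state. On the carbons of the double bond, the calculation has a charge of -0.10 e on C4 at the reactant end of the path and a charge of 0.00 e on C4 at the transition state. For the terminal carbon it has a charge of -0.32 e on C9 at the reactant end of the path and a charge of -0.43 e on C9 at the transition state.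

What does it cost to reach this geometry? Energies are given in electronic energy at ωB97M-V/def2-TZVP//B3LYP-D3(BJ)/def2-SVP in the gas phase, unless something else is named, and a barrier is counted from the complex of the two partners. The ring-bearing molecule takes 62.7 kcal/mol of electronic energy to distort partner A into its transition-state shape at B3LYP-D3(BJ)/def2-SVP in the gas phase. The other molecule takes 15.3 kcal/mol of electronic energy to distort partner B into its transition-state shape at B3LYP-D3(BJ)/def2-SVP in the gas phase. Once the two meet in these shapes, the calculation finds an electronic interaction energy of -32.5 kcal/mol between the two distorted partners at the transition state at B3LYP-D3(BJ)/def2-SVP in the gas phase.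

What does the step yield from end to end? The calculation returns a -26.6 kcal/mol reaction energy in electronic energy between the minima at the two ends of the path at ωB97M-V/def2-TZVP//B3LYP-D3(BJ)/def2-SVP in the gas phase.

How high is the barrier? On the geometries optimised at B3LYP-D3(BJ)/def2-SVP, the saddle point's and those of the minima on both sides, the barrier in electronic energy above the complex of the two partners in the gas phase comes to 49.4 kcal/mol at B3LYP-D3(BJ)/def2-SVP, 61.1 kcal/mol at M06-2X/def2-TZVP and 59.7 kcal/mol at ωB97M-V/def2-TZVP. The blind forecast of 33.0 kcal/mol for the barrier in electronic energy above the complex of the two partners at ωB97M-V/def2-TZVP//B3LYP-D3(BJ)/def2-SVP in the gas phase lies 26.7 kcal/mol under the calculated value.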